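`[BH3-:8][NH3+:4].C/[N:5]=[CH:9]/CC(F)F>>[BH2:8][NH2:4].C[NH:5][CH2:9]CC(F)F`

`[BH3-:8][NH3+:4].C/[N:5]=[CH:9]/CC1OCCO1>>[BH2:8][NH2:4].C[NH:5][CH2:9]CC1OCCO1`

The pair shown is made of two reactions of a single class: each time, from left to right as drawn, a transfer of two hydrogens from an amine borane to an imine.

The same amine borane stands on the left-hand side of both reactions, and the same aminoborane on the right-hand side. The amine borane carries H4 on N4 and H8 on B8, with a formal plus charge on N4 and a formal minus charge on B8; the aminoborane carries neither of those hydrogens and no formal charges. The partner on the left is an imine with a methyl group on N5 and a C9-N5 double bond. On the right it is a secondary amine, with the former H4 on N5 and the former H8 on C9. In both reactions, the right-hand side has two new bonds, H4-N5 and H8-C9; the bonds H4-N4 and B8-H8 are gone, and C9-N5 drops to a single bond. One group is changed between the two reactions. The difluoromethyl member has a carbon bearing two fluorines and one hydrogen; the 1,3-dioxolan-2-yl member has a five-membered ring of three carbons and two oxygens, attached through the carbon between the oxygens. On both sides of each reaction, this group is attached to a methylene carbon bonded to C9. It stands on no atom whose bonds change and next to none: one carbon lies between it and C9.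

Which member has the lower, that is the more negative, reaction energy is said only for differences above 1.0 kcal/mol; structures are not part of the comparison: reactants and products are the gas-phase ones in both media; only the medium changes; the reaction energies stay electronic and at B3LYP-D3(BJ)/def2-SVP; both reaction energies are defined alike: the difference between the separate, relaxed molecules of the two sides, with the left-hand side subtracted.

In the gas phase, -28.8 kcal/mol is computed as the reaction energy of the difluoromethyl member, -27.9 kcal/mol as that of the 1,3-dioxolan-2-yl member; the two differ by 0.9 kcal/mol: too close to call.

For the reaction energy in a conductor-like polarizable continuum model of acetonitrile the calculation returns -17.6 kcal/mol for the difluoromethyl member and -15.9 kcal/mol for the 1,3-dioxolan-2-yl member; the two differ by 1.7 kcal/mol, with the difluoromethyl member the lower.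

The difference, the 1,3-dioxolan-2-yl member's reaction energy less the difluoromethyl member's, is what a formal exchange would cost or give: the 1,3-dioxolan-2-yl member's reaction forwards together with the difluoromethyl member's backwards.

Putting the conductor-like model of acetonitrile in place of the gas phase shifts the difluoromethyl member's reaction energy by +11.2 kcal/mol and the 1,3-dioxolan-2-yl member's by +12.0 kcal/mol; the difference was +0.9 kcal/mol and becomes +1.7 kcal/mol: a change of 0.8 kcal/mol.

In this class, where 151 pairs of 125 reactions are counted, a pair's difference changes by a median of 0.5 kcal/mol, against 10.8 kcal/mol for a reaction energy alone, both as sizes; in eight pairs out of ten the change is 1.1 kcal/mol or less; for the 95 pairs that can be ranked in the gas phase, the ranking in the conductor-like model of acetonitrile is the same in 91, reversed in none and too close to call in 4; the pairs counted for the class include this pair.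

If a pair is a new one of this class, take the difference as it stands in the gas phase and use that value in the conductor-like model of acetonitrile: eight pairs out of ten stay within 1.1 kcal/mol; in 91 of the 95 ranked pairs the lower member stays the same; single reaction energies are shifted at least twice as much, 10.8 kcal/mol against 0.5 kcal/mol in the median; what is measured is the change of medium, not the error of the continuum model.

The rule, applied to this pair, misses by 0.8 kcal/mol, within the 1.1 kcal/mol allowed; in the gas phase no lower member can be named, while in the conductor-like model of acetonitrile the difluoromethyl member lies lower.

How often such an estimate holds was counted on some computed cases of the class; for further cases it may hold less often.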